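The forecaster could see the structures, the two bonds that change, the level and the medium, and it could see no number of the calculation. The reaction as drawn is `c1cc(CNc2c3c(c(C(=O)N)ccc3)[n:1]nn2)cc(F)c1.[Br:5][CH2:2]c1ccc(F)cc1>>c1c(ccc(F)c1)[CH2:2][n+:1]1c2c(cccc2c(nn1)NCc1cccc(F)c1)C(N)=O.[Br-:5]`.

The drawing shows a displacement of halide from an alkyl halide by the ring nitrogen of a pyridine-type ring.

What do the structures show? The substrate offers N1, and the fluorobenzyl bromide offers C2 bearing Br5. N1-C2 forms and C2-Br5 breaks. Both reactants are neutral, whereas the products are a cation with a formal positive charge on N1 and a bromide anion.

What could one foresee from that alone? The forecaster reasoned that nothing around the two partners would ease the growing separation of charge. It expected N1 to be a weak nucleophile because the neighbouring ring nitrogens should pull density from its lone pair. The forecaster thought the amino substituent would push a little density back. The forecaster assumed that the adjacent carboxamide group would have a contact with N1 that attack must weaken, and it thought this would raise the barrier. The forecaster expected the benzyl ring to help at C2 and to make the transition state looser than for a simple alkyl bromide. The para fluorine should matter little. The barrier was expected to come from a balance of these effects. The forecaster expected C2-Br5 to be strongly stretched at the saddle point and N1-C2 to be clearly longer than its final bond.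

How high is the barrier? The energies and coordinates were produced by a neural network potential, OrbMol v2. Gas-phase free energy (298 K and 1 atm, Grimme's treatment of low modes) is meant, measured from the two partners' complex, unless said otherwise. For this step the calculation comes to a 47.3 kcal/mol barrier. The blind forecast of 29.0 kcal/mol for the barrier lies 18.3 kcal/mol under the calculated value. The path began from one initial conformer.

What does the saddle point look like in its bonds and charges? Here Wiberg bond orders and charges are those of GFN2-xTB. The computed structure carries N1-C2 with a bond order of 0.59 at the saddle and C2-Br5 with a bond order of 0.20. As for charge, the substrate has given up charge at the transition state, and the fluorobenzyl bromide has taken up charge at the saddle point.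

How long is the breaking bond? The calculation shows C2-Br5 measuring 1.96 Å at the reactant end and C2-Br5 measuring 2.77 Å in the transition structure. The forecast of 2.55 Å for C2-Br5 is 0.22 Å shorter than the calculated value.

Now the forming bond. The optimised structures have N1-C2 of length 1.49 Å at the product end and N1-C2 measuring 1.81 Å at the saddle point. The guess of 2.03 Å for N1-C2 is 0.22 Å longer than the calculated value. The potential was fitted to ωB97M-V with def2-TZVPD.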